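`c1cc(-c2cc[c:8]([N+:2]#[C-:5])cc2)ccn1`

Two bonds are your business today, C8-C5 and C8-N2, and here they stand in the reaction as drawn: `c1cc(-c2cc[c:8]([N+:2]#[C-:5])cc2)ccn1>>c1cc(-c2cc[c:8]([C:5]#[N:2])cc2)ccn1`. The step drawn here, read from left to right, is a rearrangement of an isocyanide to a nitrile.

What do you have on the left? You have `[C-:5]#[N+:2][c:8]1ccc(-c2ccncc2)cc1`, a benzene ring with two groups on opposite ring positions: an isocyano group, and a pyridine ring joined through the carbon across from its ring nitrogen. Which atom of the isocyano group is attached to the benzene ring? That atom is N2. It is bonded to the ring carbon C8, it bears the formal plus charge, and it has a triple bond to the terminal carbon C5, which bears the formal minus charge.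

And on the right? There you have `[N:2]#[C:5][c:8]1ccc(-c2ccncc2)cc1`, where a cyano group occupies that ring position. C5 is now the atom attached to C8, N2 is the terminal atom, triple-bonded to C5, and neither bears a formal charge. Which bond is new? C8-C5 forms. Which one is gone? C8-N2 breaks. What surrounds C8? Its two ring neighbours are carbons, each bearing a hydrogen, and directly across the benzene ring stands the carbon that carries the pyridine ring.

The energies are electronic, in the gas phase; reaction energies are differences between the reactant and the product, each at its lowest located minimum; one set of geometries, optimised at B3LYP-D3(BJ)/def2-SVP, serves both levels. For this step the calculation gives a reaction energy of -19.2 kcal/mol at B3LYP-D3(BJ)/def2-SVP and of -20.9 kcal/mol at B3LYP-D3(BJ)/def2-TZVP; the shift is -1.7 kcal/mol. In this class, with 192 steps counted, the shift has a median of -1.6 kcal/mol, eight of ten from -1.7 kcal/mol to -1.3 kcal/mol; this step, one of those counted, lies at the lower end of that span. With a further step of this class in hand, its reaction energy at B3LYP-D3(BJ)/def2-SVP less 1.6 kcal/mol stands for the one at B3LYP-D3(BJ)/def2-TZVP, with a margin of 0.3 kcal/mol, as far as that span reaches from the median; that margin is on the change of level alone. Worked on this step, -19.2 kcal/mol less 1.6 kcal/mol makes -20.8 kcal/mol, where B3LYP-D3(BJ)/def2-TZVP gives -20.9 kcal/mol, 0.1 kcal/mol away, inside the margin.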